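At the reactant end of the path stand the two partners of this reaction: `CC(C)(C)[C:2]#[N+:7][N-:1]C.OC[C:8]#[CH:3]>>CC(C)(C)[c:2]1[n:7][n:1](C)[c:8](CO)[cH:3]1`.

As drawn, from left to right, this step is a 1,3-dipolar cycloaddition of a nitrile imine to an alkyne.

The nitrile imine `C[N-:1][N+:7]#[C:2]C(C)(C)C` holds a chain of three atoms that runs from C2 through N7 to N1. C2 carries the tert-butyl group and is drawn with a triple bond to N7, which bears the formal positive charge. N1 bears the formal negative charge and a methyl group. The alkyne `[CH:3]#[C:8]CO` has C3 as its terminal carbon, with a hydrogen on it, and C8 as the carbon that carries the hydroxymethyl group. C3 and C8 are joined by a triple bond.

Two bonds form, C2-C3 and N1-C8, and each links one partner to the other. The product `C[n:1]1[n:7][c:2](C(C)(C)C)[cH:3][c:8]1CO` holds a five-membered ring. In that ring N7 stands next to N1, the methyl group sits on N1, the tert-butyl group on C2 and the hydroxymethyl group on C8. C3 is the one ring carbon that carries a hydrogen. C2-N7 and C3-C8, drawn as triple bonds on the reactant side, are ring bonds on the product side. Three things stay open: the height of the climb, the place of the transition state, and the energy between the two ends of the path.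

Two conventions are needed for the numbers. Unless the sentence names something else, read every energy as electronic energy at B3LYP-D3(BJ)/def2-SVP in the gas phase and every barrier as measured from the complex of the two partners. The bond orders are of Wiberg's kind, in the IAO basis.

The atoms to look at are C2 and C3, and N1 and C8, the two pairs that become bonded. How far apart does each pair stand at the opening point of the path? The point at 2% of the stretch of the path in which the bonds change has an electronic energy at B3LYP-D3(BJ)/def2-SVP in the gas phase of 7.8 kcal/mol above the complex of the two partners, with 2.54 Å for C2-C3 (bond order 0.08), 2.75 Å for N1-C8 (0.06).

How high is the barrier on the way to the ring? The calculation gives a barrier that comes to 10.6 kcal/mol above the complex of the two partners, in electronic energy at B3LYP-D3(BJ)/def2-SVP in the gas phase. Beside it stands a barrier that comes to 12.0 kcal/mol above the complex of the two partners, in electronic energy at ωB97M-V/def2-TZVP//B3LYP-D3(BJ)/def2-SVP in the gas phase.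

Where does the transition state lie? At the transition state the two forming bonds stand, on average, at 16% of their change in bond order; under 40% counts as early and over 60% as late, so it is early; the per cent of the stretch measures something else, the place on the way. 20% of the stretch of the path in which the bonds change lies before the transition state.

Along the path the bonds change in one stage. The same four atoms, C2, C3, N1 and C8, are the ones to watch. What do their distances and bond orders come to on the far side of the saddle point? The point at 25% of the stretch of the path in which the bonds change has an electronic energy at B3LYP-D3(BJ)/def2-SVP in the gas phase of 10.0 kcal/mol above the complex of the two partners, with 2.17 Å for C2-C3 (bond order 0.34), 2.49 Å for N1-C8 (0.22).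

At 25% of that stretch the path is not yet at its end: the energy there lies 110.6 kcal/mol above the minimum at the product end of the path. The step has a reaction energy of -100.6 kcal/mol between the minima at the two ends of the path, in electronic energy at B3LYP-D3(BJ)/def2-SVP in the gas phase.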